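I look at the drawing first: `COC(=O)[N:8]=[N+:7]=[N-:9].CCO[CH:2]=[C:4](C)C>>CCO[C@@H:2]1[N:8](C(=O)OC)[N:7]=[N:9][C:4]1(C)C`. N8 carries the methoxycarbonyl group. N9 is the terminal nitrogen of the azide, and N7 stands between them. C2 carries the ethoxy group and one hydrogen. C4 carries two methyl groups. Two bonds form, N8-C2 and N9-C4. The product ring holds five atoms: C2, N8, N7, N9 and C4. The step drawn here, read from left to right, is a 1,3-dipolar cycloaddition of an azide to an alkene.

What should that cost? The forecaster reasoned that the ester group would make the azide a better electrophilic partner. It reasoned that the ethoxy group would raise the alkene's occupied orbital and concentrate electron density on C4. The forecaster expected this match to lower the barrier against an unactivated azide and alkene. It thought the two methyl groups at the N9-C4 bond would push the other way. The forecaster judged that the alkene's lost conjugation with the ethoxy oxygen would push the same way.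

Then the energy of the whole step. The forecaster reasoned that the carbon-carbon double bond and one nitrogen-nitrogen pi bond would be traded for two new single bonds. It expected that trade to make the step downhill. It thought the nitrogen-nitrogen double bond left in the ring would give some of that back.

Now I commit. The setting, unless another is named: electronic energy, ωB97M-V/def2-TZVP//B3LYP-D3(BJ)/def2-SVP, the gas phase, with a barrier measured from the separated molecules. The calculation finds a barrier that comes to 15.6 kcal/mol in electronic energy above the separated molecules at ωB97M-V/def2-TZVP//B3LYP-D3(BJ)/def2-SVP in the gas phase. The blind forecast of 15.0 kcal/mol for the barrier in electronic energy above the separated molecules at ωB97M-V/def2-TZVP//B3LYP-D3(BJ)/def2-SVP in the gas phase came out 0.6 kcal/mol too low, which counts as a hit.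

I walk on from that bare value, one kind of energy at a time. With zero-point energy I write down a barrier that comes to 16.7 kcal/mol in electronic energy with zero-point energy above the separated molecules at ωB97M-V/def2-TZVP//B3LYP-D3(BJ)/def2-SVP in the gas phase. The enthalpy of activation is the enthalpy difference between the saddle point and the reactants, which puts the zero-point energy, the thermal energy and a pressure-volume term on top of the electronic energy. Enthalpy brings me to a barrier that comes to 16.2 kcal/mol in enthalpy above the separated molecules at ωB97M-V/def2-TZVP//B3LYP-D3(BJ)/def2-SVP in the gas phase. Next in line I note a barrier that comes to 30.0 kcal/mol in free energy (harmonic, 1 atm) above the separated molecules at ωB97M-V/def2-TZVP//B3LYP-D3(BJ)/def2-SVP in the gas phase. The treatment of the low modes comes now, and I note a barrier that comes to 30.7 kcal/mol in free energy (low modes after Grimme, 1 atm) above the separated molecules at ωB97M-V/def2-TZVP//B3LYP-D3(BJ)/def2-SVP in the gas phase. The standard state is the last switch, and it leaves me with a barrier that comes to 28.8 kcal/mol in free energy (low modes after Grimme, 1 M) above the separated molecules at ωB97M-V/def2-TZVP//B3LYP-D3(BJ)/def2-SVP in the gas phase.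

Where does the count begin? So far I started from the separated molecules. The two partners also form a complex, the minimum at the reactant end of the path. From that complex I get a barrier that comes to 22.3 kcal/mol in electronic energy above the complex of the two partners at ωB97M-V/def2-TZVP//B3LYP-D3(BJ)/def2-SVP in the gas phase. Counted from the complex of the two partners the barrier in electronic energy at B3LYP-D3(BJ)/def2-SVP in the gas phase is 10.2 kcal/mol higher than counted from the separated molecules. Keep basis-set superposition in mind: with a double-zeta basis, partners that sit close use each other's basis functions, so the complex and the saddle point both come out a few kcal/mol too low relative to the separated molecules. That zero also carries, in free energy, a barrier that comes to 23.5 kcal/mol in free energy (low modes after Grimme, 1 M) above the complex of the two partners at ωB97M-V/def2-TZVP//B3LYP-D3(BJ)/def2-SVP in the gas phase.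

Where does the step lead? The step delivers a -35.5 kcal/mol reaction energy in electronic energy between the separate, relaxed molecules of the two sides at ωB97M-V/def2-TZVP//B3LYP-D3(BJ)/def2-SVP in the gas phase. The blind forecast of -31.0 kcal/mol for the reaction energy in electronic energy between the separate, relaxed molecules of the two sides at ωB97M-V/def2-TZVP//B3LYP-D3(BJ)/def2-SVP in the gas phase came out 4.5 kcal/mol too high. The path delivers a -28.4 kcal/mol reaction energy in electronic energy between the minima at the two ends of the path at ωB97M-V/def2-TZVP//B3LYP-D3(BJ)/def2-SVP in the gas phase. It also delivers a -21.8 kcal/mol reaction energy in electronic energy between the minima at the two ends of the path at B3LYP-D3(BJ)/def2-SVP in the gas phase.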